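On seeing `c1cc(ccc1OC)/[NH+:7]=[C:4](/c1c(OC)cc2O[C@@H](Cc2c1O)C(C)=C)C.c1c[cH:5][c:9]([nH:2]1)C.c1ccc(OP(Oc2ccccc2)([O-])=O)cc1>>C[C:9]1[C@@H:5]([C@@:4]([NH:7]c2ccc(cc2)OC)(C)c2c(c3c(cc2OC)O[C@@H](C3)C(C)=C)O)C=C[NH+:2]=1.c1c(OP([O-])(=O)Oc2ccccc2)cccc1`, the forecaster thought at once of ring carbon C5 of the pyrrole attacking the electrophilic carbon C4 of a protonated ketimine.

In kind, the step is an addition of an indole or pyrrole to an iminium ion, with a phosphate beside both.

The drawing shows one new bond, C4-C5. In the reactant N7 carries the positive charge and C4-N7 is a double bond. In the product N2 carries the positive charge, C9-N2 is a double bond and C4-N7 is a single bond. The diphenyl phosphate is drawn the same on both sides.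

The forecaster expected several things to raise the barrier. The forecaster reasoned that attack on C4 would create a fully substituted centre bearing a methyl group, the aryl ring and the amine. The forecaster judged the electrophile to be strongly stabilized, since the aryl ring with its hydroxy and methoxy groups should donate into C4. The phosphate held close as an ion pair should also calm the cation, and the pyrrole ring should pay for what it gives up in the product. Against all this, the forecaster reasoned that pyrrole was a very good nucleophile and that the charge would stay delocalized. From both sides the forecaster inferred a single figure for the barrier.

The forecaster assumed that the product would lie above the reactants, so the transition state should be fairly late. The forming C4-C5 bond should then be shorter than in an early transition state but clearly longer than a finished bond, and the substituents on C4 should argue against too short a distance. The forecaster concluded with one figure for that length too.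

Now the energies. The zero is the starting minimum, in gas-phase electronic energy, unless said otherwise; in that minimum the molecules lie together as one complex. Structures and energies rest on OrbMol v2, a neural network potential.

This step has a barrier that comes to 35.5 kcal/mol. The blind forecast of 18.0 kcal/mol for the barrier ended up 17.5 kcal/mol too low. A single initial conformer lies behind the barrier.

Next comes a reaction energy of 32.9 kcal/mol between the minima at either end, the products staying together as an ion pair.

Turning to the bonds, GFN2-xTB provided the Wiberg bond orders. The calculation yields a bond order of 0.61 for C4-C5 at the saddle point, with a bond order of 1.17 for C4-N7. In the pyrrole ring come a bond order of 1.14 for C5-C9 and a bond order of 1.49 for C9-N2.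

The new bond comes next, with a C4-C5 distance of 1.60 Å at the path's product end. Beside it stands C4-C5 measuring 1.81 Å at the saddle. The forecast of 2.05 Å for C4-C5 proved 0.24 Å too long. The potential imitates ωB97M-V with def2-TZVPD. A fit to DFT on like steps raised the energy of the saddle point by four tenths of a kcal/mol.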